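`[NH:4](c1ccc(cc1)CNC(=O)C(C)(C)C)[C:3]([N:5]1[CH2:8][CH2:2][O:7][C@@H:6]([CH2:9]1)[c:1]1cc(c(Cl)cc1)Cl)=O`

Next to the moving part sit a urea and an aryl ring: N5 is bonded to the carbonyl carbon C3, and C6 carries a dichlorophenyl ring through C1. Here is the molecule: `[NH:4](c1ccc(cc1)CNC(=O)C(C)(C)C)[C:3]([N:5]1[CH2:8][CH2:2][O:7][C@@H:6]([CH2:9]1)[c:1]1cc(c(Cl)cc1)Cl)=O`. Beyond the urea, N4 leads to a benzene ring whose para position holds a benzyl arm ending in a pivaloyl amide. The moving part is the ring C8-C2-O7-C6-C9-N5. The motion is a morpholine ring passing out of its chair. The chair is the one in which C1 on C6 is equatorial. The source of both energies and geometries is the neural network potential OrbMol v2.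

The forecaster began with the ring's oxygen, O7, and its nitrogen, N5, which shares its lone pair with the urea carbonyl C3 and sits almost flat, and judged that both made the ring softer than a plain carbon ring. O7 carries no hydrogens, which removed eclipsing contacts around C2-O7 and O7-C6, and the flattened nitrogen already lay part of the way toward the geometry needed to leave the chair. The forecaster therefore took the all-carbon values as a base and trimmed the barrier a little. The aryl group C1 on C6 could stay pseudo-equatorial in a twist-boat, adding only a small penalty. C6 was not adjacent to N5, and C9 and C8 kept their contacts with the urea, so little new strain was expected there. The urea was taken to stay planar and conjugated throughout, and the distant pivalamide arm played no part. The forecast was a barrier a little under the carbon ring's and a twist-boat lying well above the chair, at about the all-carbon figure.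

The ring starts as a chair and finishes as a boat-like form. Barriers start from the first minimum, in gas-phase electronic energy. The path out of the chair takes a climb of 6.4 kcal/mol to the saddle point. The path started from a single starting conformer. The second minimum sits 3.7 kcal/mol above the first, which leaves a barrier of 2.7 kcal/mol for the way back. A few readings follow the ring and its urea along the path. The ring's puckering amplitude moves from 0.55 Å through 0.59 Å at the top to 0.70 Å. The sum of the three bond angles at N5 reads 360° at the top, against about 355° in the chair and about 360° in the boat-like form. The twist about C3-N5 (zero when flat) measures about 5° at the top. The potential approximates ωB97M-V/def2-TZVPD. Set against these numbers, the forecast comes out as follows. On the barrier the forecaster said 9.5 kcal/mol, which is 3.1 kcal/mol too high. For end minus start the guess came to 5.5 kcal/mol, 1.8 kcal/mol too high. Other ways out of this chair, and the other chair, were not computed.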